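`C[N+:1]([CH-:9][C:4](Oc1ccccc1)=[CH2:8])=[CH2:2]`

Look at the two structures and find the one thing that differs: the group on C4. In the phenoxy member, `C[N+:1]([CH-:9][C:4](Oc1ccccc1)=[CH2:8])=[CH2:2]>>C[N:1]1[CH:9]=[C:4](Oc2ccccc2)[CH2:8][CH2:2]1`, C4 bears a phenoxy group. In the tert-butoxy member, `CC(C)(C)O[C:4](=[CH2:8])[CH-:9][N+:1](C)=[CH2:2]`, the same atom bears a tert-butoxy group, and every other atom of the reacting frame stays as it was.

Now read the step off the drawing. C2-C8 forms and closes a ring. C4-C8 drops to a single bond, C9-C4 rises to a double bond, and N1-C2 drops to a single bond. Where does that leave the group? It stands on C4, an atom with two bonds in the frame that both change, right next to C8, the atom that takes the new bond. You have two things to ask. How high is the barrier in each member? And what does each transition state look like?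

Energies need a convention: the level is ωB97M-V/def2-TZVP//B3LYP-D3(BJ)/def2-SVP in the gas phase and the energies are given in electronic energy, unless something else is named; a barrier is counted from the reactant at its lowest located minimum. Take the barrier. Going from the tert-butoxy member to the phenoxy member raises the barrier in electronic energy above the reactant at its lowest located minimum at ωB97M-V/def2-TZVP//B3LYP-D3(BJ)/def2-SVP in the gas phase by 1.9 kcal/mol, from 9.5 kcal/mol to 11.4 kcal/mol.

Now go to the saddle points. Which bond do you ask about? Take the new one, C2-C8, with its carbon C8 next to the changed group. How long is it at each transition state? C2-C8 at the transition state of the phenoxy member, 2.40 Å, is shorter than that bond at the transition state of the tert-butoxy member, 2.47 Å. Next comes bond order: by bond order is meant the Wiberg bond order in the IAO basis, at B3LYP-D3(BJ)/def2-SVP. How far has C2-C8 come? The share of its change in bond order that C2-C8 has made at the transition state of the tert-butoxy member, 31%, and that at the transition state of the phenoxy member, 35%, are about the same. And where on the path do the two saddle points stand? The transition state is early in both members.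

Look at the far end of the step as well. Where does each member finish? The reaction energy in electronic energy between the separate, relaxed molecules of the two sides at ωB97M-V/def2-TZVP//B3LYP-D3(BJ)/def2-SVP in the gas phase for the tert-butoxy member, -41.8 kcal/mol, is lower than that for the phenoxy member, -39.8 kcal/mol.

One question remains. Does the C2-C8 distance at the transition state go along with the barrier here?

In this pair the lower barrier in electronic energy above the reactant at its lowest located minimum at ωB97M-V/def2-TZVP//B3LYP-D3(BJ)/def2-SVP in the gas phase goes with the longer C2-C8 distance at the transition state.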